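One bond has to be made and one broken in `Fc1ccc(/[CH:9]=[CH:2]/[CH2:6][B:3]2OCCO2)cc1>>Fc1ccc([C@H:9]([CH:2]=[CH2:6])[B:3]2OCCO2)cc1`: B3-C9 forms and B3-C6 breaks. On the left, boron is bonded to C6, a methylene end, and C9 carries the fluorinated benzene ring and a double bond to C2. On the right, boron is bonded to C9, which still carries that benzene ring, and C2 and C6 make up a terminal vinyl group. Within the carbon chain, C6-C2 rises to a double bond and C2-C9 drops to a single bond. The five-membered ring with its two oxygens appears unchanged on both sides. The step drawn here, read from left to right, is a 1,3-borotropic shift of an allylboron compound.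

The saddle point and the minima on both sides were optimised at B3LYP-D3(BJ)/def2-SVP. The levels M06-2X/6-31G(d) and ωB97X-D/6-311+G(d,p) are single points on those geometries. What does leaving the geometry's own level do to the barrier of this one saddle point? And how high is that barrier at each level? The discussion here concerns this single case and carries no ranking of the levels. For the numbers that answer these questions, energies are given in electronic energy at B3LYP-D3(BJ)/def2-SVP in the gas phase, unless something else is named, and a barrier is counted from the reactant at its lowest located minimum.

For the first of the two single-point levels, in electronic energy in the gas phase, the change from B3LYP-D3(BJ)/def2-SVP to M06-2X/6-31G(d)//B3LYP-D3(BJ)/def2-SVP lowers the barrier, counted from the reactant at its lowest located minimum, by 4.0 kcal/mol. For the second, in electronic energy in the gas phase, the change from B3LYP-D3(BJ)/def2-SVP to ωB97X-D/6-311+G(d,p)//B3LYP-D3(BJ)/def2-SVP moves the barrier, counted from the reactant at its lowest located minimum, by 0.7 kcal/mol, which counts as about the same.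

The barriers themselves can now be stated, with the geometry's own level at the head of the list: on the geometries optimised at B3LYP-D3(BJ)/def2-SVP, the saddle point's and those of the minima on both sides, the barrier in electronic energy above the reactant at its lowest located minimum in the gas phase comes to 42.1 kcal/mol at B3LYP-D3(BJ)/def2-SVP, 38.2 kcal/mol at M06-2X/6-31G(d) and 41.4 kcal/mol at ωB97X-D/6-311+G(d,p).

What separates the two ends of the step in energy? Between `Fc1ccc(/C=C/CB2OCCO2)cc1` and `C=C[C@H](B1OCCO1)c1ccc(F)cc1`, the calculation yields a 6.0 kcal/mol reaction energy in electronic energy between the separate, relaxed molecules of the two sides at B3LYP-D3(BJ)/def2-SVP in the gas phase. Next comes a 5.4 kcal/mol reaction energy in electronic energy between the separate, relaxed molecules of the two sides at M06-2X/6-31G(d)//B3LYP-D3(BJ)/def2-SVP in the gas phase. The remaining level gives a 4.5 kcal/mol reaction energy in electronic energy between the separate, relaxed molecules of the two sides at ωB97X-D/6-311+G(d,p)//B3LYP-D3(BJ)/def2-SVP in the gas phase.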